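The bonds we have to make and break can be read off the board: `c1ccc([N+:3](=[CH2:5])[O-:8])cc1.c1cc([C:7]#[CH:2])co1>>c1ccc([N:3]2[CH2:5][CH:2]=[C:7](c3ccoc3)[O:8]2)cc1`. C5-C2 is a new bond, and O8-C7 is the other one. C5-N3 drops to a single bond, and C2-C7, drawn triple on the left, ends as a double bond on the right. The drawing shows no bond that breaks outright. N3 keeps its phenyl ring, C7 keeps its furan ring, and C5, the methylene end, joins C2, the carbon that carries the hydrogen. Going round, N3, C5, C2, C7 and O8 close a ring of five atoms in the product.

As drawn, from left to right, this step is a 1,3-dipolar cycloaddition of a nitrone to an alkyne.

We locate the saddle point and the minima on both sides at B3LYP-D3(BJ)/def2-SVP, and at the saddle point the reacting atoms form a ring of five atoms. Every other level is a single point on those geometries. So two questions stand on the board. How high is this saddle point above the two molecules, and how far does that number differ from level to level?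

We need a convention before any energy. Unless something else is named, barriers are counted from the separated molecules and given in electronic energy, in the gas phase, at B3LYP-D3(BJ)/def2-SVP.

Let us take the shifts ahead of the barriers, and begin with the levels that share the basis set of the geometry. In electronic energy in the gas phase, the change from B3LYP-D3(BJ)/def2-SVP to B3LYP/def2-SVP//B3LYP-D3(BJ)/def2-SVP raises the barrier, counted from the separated molecules, by 6.8 kcal/mol. We turn to the next functional on that basis set. In electronic energy in the gas phase, the change from B3LYP-D3(BJ)/def2-SVP to ωB97X-D/def2-SVP//B3LYP-D3(BJ)/def2-SVP raises the barrier, counted from the separated molecules, by 3.5 kcal/mol. Now functional and basis set both change. In electronic energy in the gas phase, the change from B3LYP-D3(BJ)/def2-SVP to M06-2X/6-311+G(d,p)//B3LYP-D3(BJ)/def2-SVP raises the barrier, counted from the separated molecules, by 5.5 kcal/mol.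

Now the barriers themselves, in the same order. Our starting point at the saddle point is a barrier of 5.1 kcal/mol in electronic energy above the separated molecules at B3LYP-D3(BJ)/def2-SVP in the gas phase. The calculation then gives a barrier of 11.9 kcal/mol in electronic energy above the separated molecules at B3LYP/def2-SVP//B3LYP-D3(BJ)/def2-SVP in the gas phase. Next comes a barrier of 8.6 kcal/mol in electronic energy above the separated molecules at ωB97X-D/def2-SVP//B3LYP-D3(BJ)/def2-SVP in the gas phase. The last entry on the board is a barrier of 10.6 kcal/mol in electronic energy above the separated molecules at M06-2X/6-311+G(d,p)//B3LYP-D3(BJ)/def2-SVP in the gas phase.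

What about the two ends of the step, the separate molecules and the finished ring? We write down a reaction energy that comes to -55.5 kcal/mol in electronic energy between the separate, relaxed molecules of the two sides at B3LYP-D3(BJ)/def2-SVP in the gas phase. Beside it we place a reaction energy that comes to -49.9 kcal/mol in electronic energy between the separate, relaxed molecules of the two sides at B3LYP/def2-SVP//B3LYP-D3(BJ)/def2-SVP in the gas phase. Then we have a reaction energy that comes to -60.7 kcal/mol in electronic energy between the separate, relaxed molecules of the two sides at ωB97X-D/def2-SVP//B3LYP-D3(BJ)/def2-SVP in the gas phase. The calculation closes the column with a reaction energy that comes to -53.2 kcal/mol in electronic energy between the separate, relaxed molecules of the two sides at M06-2X/6-311+G(d,p)//B3LYP-D3(BJ)/def2-SVP in the gas phase.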